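`O=[C:9]1[CH2:6][C:3](c2cccc(F)c2)=[CH:7][CH2:4][O:1]1`

Reading the drawing: a fluorophenyl group, fluorine meta to its point of attachment, sits on C3, and a carbonyl oxygen sits on C9, in `O=[C:9]1[CH2:6][C:3](c2cccc(F)c2)=[CH:7][CH2:4][O:1]1>>O=[C:9]=[O:1].Fc1cccc([C:3](=[CH2:6])[CH:7]=[CH2:4])c1`. As drawn, from left to right, this step is a retro-hetero-Diels-Alder loss of carbon dioxide from a 3,6-dihydro-2-pyranone to a diene.

The reactant is a cyclic ester with six ring atoms. Going round the ring: C9 is the carbonyl carbon, bonded to the ring oxygen O1 and to C6. C6 is a methylene carbon, and it stands between the carbonyl carbon C9 and the alkene carbon C3. C3 carries the aryl group and is double-bonded to C7. C7 bears one hydrogen and is bonded to C4. C4 is a methylene carbon, bonded to O1, and O1 is the ester oxygen on C9. Aside from the aryl group and the carbonyl oxygen, the ring atoms bear hydrogen alone.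

Two ring bonds break: C6-C9 and C4-O1. The ring comes apart into two molecules. C6-C3 rises to a double bond, and C7-C4 rises to a double bond. C3-C7 drops to a single bond. O1-C9 rises to a double bond. No hydrogen moves: C6 and C4 each keep two, and C7 keeps its one. The aryl ring and its fluorine change no bonds.

New on the right are carbon dioxide, `O=[C:9]=[O:1]`, where C9 bears its two oxygens, and the diene `[CH2:4]=[CH:7][C:3](=[CH2:6])c1cccc(F)c1`, where C3 bears the aryl group and a terminal methylene, C6, and C7 bears the terminal methylene C4.

Geometries from B3LYP-D3(BJ)/def2-SVP; on them electronic energies in the gas phase, barriers from the reactant at its lowest located minimum. Between B3LYP-D3(BJ)/def2-SVP and ωB97M-V/def2-TZVP this step's barrier moves by +5.5 kcal/mol: from 37.1 kcal/mol to 42.6 kcal/mol. Its class, 476 steps computed alike, has a median of +5.8 kcal/mol for that change, with eight of ten from +4.9 kcal/mol to +7.3 kcal/mol: this step lies inside that span. For a next step of this class computed alike: add the class's median to the barrier at B3LYP-D3(BJ)/def2-SVP and allow for 1.5 kcal/mol: so near the sum came to the barrier at ωB97M-V/def2-TZVP in eight of ten or more of these steps. This step's own sum, 42.9 kcal/mol, misses its barrier at ωB97M-V/def2-TZVP by 0.3 kcal/mol: within the allowance.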